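The phenyl member: `CO[C:1]([O:2][CH2:9][C:5](c1ccccc1)=[CH2:7])=[S:4]>>CO[C:1](=[O:2])[S:4][CH2:7][C:5](c1ccccc1)=[CH2:9]`

The 3-methoxyphenyl member: `COc1cccc([C:5](=[CH2:7])[CH2:9][O:2][C:1](OC)=[S:4])c1>>COc1cccc([C:5]([CH2:7][S:4][C:1](OC)=[O:2])=[CH2:9])c1`

One class holds both reactions shown: taken from left to right as drawn, either one is a [3,3] rearrangement of an O-allylic thiono compound to the S-allylic thiolo compound, drawn as one step.

Both reactions share one chain of atoms, S4, C1, O2, C9, C5, C7, with a methoxy group on C1 and an aromatic ring on C5 on each side of the arrow. On the left-hand side, sulfur is the atom double-bonded to C1, and O2 ties C1 to the allyl unit through the methylene C9, while C7 is the terminal methylene, double-bonded to C5. On the right-hand side, the two heteroatoms have traded jobs: oxygen is the atom double-bonded to C1, and S4 ties C1 to the allyl unit through the methylene C7, while C9 is now the terminal methylene. The new bond on the right-hand side is S4-C7, and O2-C9 is lost. C1-O2 rises to a double bond and S4-C1 drops to a single bond. In the allyl unit, C9-C5 rises to a double bond and C5-C7 drops to a single bond. The phenyl member carries a plain phenyl ring on C5. The 3-methoxyphenyl member carries one extra methoxy group on that ring, two ring positions along from the carbon joined to C5. That methoxy group is the one change between the members. The ring stands next to C5, an atom whose bonds change, and the methoxy group sits further off, at the same place on both sides.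

The four reaction energies are electronic energies, computed for the gas phase; lower means more negative or less positive, and a lower member is named only where the two differ by more than 1.0 kcal/mol; right-hand side less left-hand side, taken between the reactant and the product, each at its lowest located minimum: that is either member's reaction energy; structures are not part of the comparison: reactants and products are those optimised at B3LYP-D3(BJ)/def2-SVP for both levels.

Taken at B3LYP-D3(BJ)/def2-SVP, the reaction energy is -15.3 kcal/mol in the phenyl member's case and -16.5 kcal/mol in the 3-methoxyphenyl member's; the 3-methoxyphenyl member's reaction energy is the lower of the two, by 1.2 kcal/mol.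

The reaction energies at B3LYP-D3(BJ)/def2-TZVP are -17.8 kcal/mol (the phenyl member) and -18.4 kcal/mol (the 3-methoxyphenyl member); neither is named as the lower, since 0.6 kcal/mol is too close to call.

The difference, the 3-methoxyphenyl member's reaction energy less the phenyl member's, is itself a reaction energy: that of a formal exchange, the 3-methoxyphenyl member's reaction run forwards and the phenyl member's run backwards.

From B3LYP-D3(BJ)/def2-SVP to B3LYP-D3(BJ)/def2-TZVP, -2.5 kcal/mol is the shift of the phenyl member's reaction energy and -1.9 kcal/mol that of the 3-methoxyphenyl member's; the difference was -1.2 kcal/mol and becomes -0.6 kcal/mol: a change of 0.6 kcal/mol.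

In this class, where 143 pairs of 121 reactions are counted, one reaction energy shifts by 2.5 kcal/mol and a pair's difference by 0.4 kcal/mol (median sizes); in eight pairs out of ten the difference changes by 0.7 kcal/mol at most; ranking is possible at B3LYP-D3(BJ)/def2-SVP for 64 pairs: at B3LYP-D3(BJ)/def2-TZVP the ranking comes out the same in 52, opposite in none, too close to call in 12; this pair is part of that count.

Looking ahead to the next pair of this class, take the difference at B3LYP-D3(BJ)/def2-TZVP to be its value at B3LYP-D3(BJ)/def2-SVP: within 0.7 kcal/mol of that value eight times out of ten; the lower member stays the lower in 52 of 64 pairs that can be ranked; one reaction energy alone shifts by 2.5 kcal/mol in the median, at least double the 0.4 kcal/mol of a difference; the counts compare one setting with the other and give no verdict on either level.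

In this pair the difference changes by 0.6 kcal/mol, within the rule's 0.7 kcal/mol; and a ranking is possible at B3LYP-D3(BJ)/def2-SVP (the 3-methoxyphenyl member lower) but not at B3LYP-D3(BJ)/def2-TZVP.

How often such an estimate holds was counted on some computed cases of the class; for further cases it may hold less often.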